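What happens to the barrier of a ring closure when the group on one reacting nitrogen is exchanged and nothing else? The cyanomethyl member runs as `Br[C:6]#[N+:4][O-:9].N#CC/[N:5]=[CH:3]/c1ccccc1>>N#CC[N:5]1[C:6](Br)=[N:4][O:9][C@H:3]1c1ccccc1`. One partner is the nitrile oxide `Br[C:6]#[N+:4][O-:9]`, in which C6 carries bromine and is triply bonded to N4, with a formal positive charge on N4 and a formal negative charge on O9. The other partner is the imine `N#CC/[N:5]=[CH:3]/c1ccccc1`: C3 carries the phenyl ring and a double bond to N5, and N5 carries the cyanomethyl group. The trifluoromethyl member uses the same nitrile oxide with the imine `FC(F)(F)/[N:5]=[CH:3]/c1ccccc1`, where the carbon on N5 bears three fluorines. Two bonds form, C6-N5 and O9-C3, and the atoms C6, N4, O9, C3 and N5 close into a ring of five atoms. N5-C3 drops to a single bond, and C6-N4 drops to a double bond. The varied group thus sits on an atom that gains a bond, and C3, which takes up the other new bond, lies one bond beyond N5.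

Does the exchange shift the barrier, and in which direction? Does it touch the bond at N5, the bond at C3, or both? For the energies, what follows is electronic energy at ωB97M-V/def2-TZVP on geometries from B3LYP-D3(BJ)/def2-SVP in the gas phase wherever nothing else is named, with each barrier counted from the separated molecules. From the trifluoromethyl member to the cyanomethyl member the barrier in electronic energy above the separated molecules at ωB97M-V/def2-TZVP//B3LYP-D3(BJ)/def2-SVP in the gas phase goes up by 1.1 kcal/mol, from 9.6 kcal/mol to 10.7 kcal/mol.

The bonds at the transition state come next, and bond orders are Wiberg bond orders in the IAO basis, at B3LYP-D3(BJ)/def2-SVP. The transition state is early in both members. The group stands on N5. The bond ending at that atom is C6-N5, and the question is how far it has come in each member. The two members are about the same in the mean share of their change in bond order that the two forming bonds have made and the share of its change in bond order that C6-N5 has made, all at the transition state. The other new bond is O9-C3, which joins the oxygen of the nitrile oxide to the phenyl-bearing carbon. How far has it come? The share of its change in bond order that O9-C3 has made at the transition state of the trifluoromethyl member, 22%, is larger than that at the transition state of the cyanomethyl member, 16%. How evenly do the two new bonds share the change in each member? The synchronicity at the transition state of the trifluoromethyl member, 0.82, is larger than that at the transition state of the cyanomethyl member, 0.71.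

The cyanomethyl member ends at the ring `N#CC[N:5]1[C:6](Br)=[N:4][O:9][C@H:3]1c1ccccc1` and the trifluoromethyl member at `FC(F)(F)[N:5]1[C:6](Br)=[N:4][O:9][C@H:3]1c1ccccc1`, each with bromine on C6 and phenyl on C3. What separates the two ends of the step? The reaction energy in electronic energy between the separate, relaxed molecules of the two sides at ωB97M-V/def2-TZVP//B3LYP-D3(BJ)/def2-SVP in the gas phase for the trifluoromethyl member, -42.7 kcal/mol, is higher than that for the cyanomethyl member, -47.7 kcal/mol. And how do the two barriers stand with the other method named above? The barrier in electronic energy above the separated molecules at B3LYP-D3(BJ)/def2-SVP in the gas phase for the trifluoromethyl member, 5.6 kcal/mol, and that for the cyanomethyl member, 5.3 kcal/mol, are about the same.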